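`CC(=O)/[CH:5]=[N+:8](\C)[CH2-:3].C[CH:4]=[CH2:2]>>CC(=O)[C@@H:5]1[N:8](C)[CH2:3][C@H:4](C)[CH2:2]1`

`CC(=O)/[CH:5]=[N+:8](\C)[CH2-:3].FC(F)(F)[CH:4]=[CH2:2]>>CC(=O)[C@@H:5]1[N:8](C)[CH2:3][C@H:4](C(F)(F)F)[CH2:2]1`

The pair shown is made of two reactions of a single class: each time, from left to right as drawn, a 1,3-dipolar cycloaddition of an azomethine ylide to an alkene.

The single change between the two drawings is the group on C4: the methyl member has a methyl group there, the trifluoromethyl member a trifluoromethyl group. The left-hand side of each reaction holds two separate molecules. One is the azomethine ylide, identical in both members: C5 carries an acetyl group and a double bond to N8, N8 carries a methyl group and a formal positive charge, and C3 is a methylene end on N8 with a formal negative charge. The other is the alkene, with a methylene end at C2 and the varied group at C4. The right-hand side of each reaction holds one neutral molecule with a five-membered ring. That ring runs through C5, C2, C4, C3 and N8. C5-C2 forms and C3-C4 forms. C2-C4 drops to a single bond. The carbon-nitrogen double bond of the ylide is gone, and both formal charges are gone. The changed group sits directly on C4, an atom whose bonds change, on both sides: on an alkene carbon at the left, and on the ring carbon between C2 and C3 at the right.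

Either member's reaction energy is a difference between the separate, relaxed molecules of the two sides: right-hand side less left-hand side; a difference of 1.0 kcal/mol or less is too close to call; above that, the lower reaction energy is the more negative or less positive one; what is compared throughout is the electronic reaction energy in the gas phase; the structures of reactants and products were optimised once, at B3LYP-D3(BJ)/def2-SVP, and both levels use them.

At M06-2X/def2-TZVP the reaction energy of the methyl member is -56.1 kcal/mol and that of the trifluoromethyl member -57.7 kcal/mol; the two differ by 1.6 kcal/mol, with the trifluoromethyl member the lower.

The methyl member's reaction energy at ωB97M-V/def2-TZVP amounts to -60.8 kcal/mol, the trifluoromethyl member's to -62.4 kcal/mol: the trifluoromethyl member is lower in reaction energy by 1.6 kcal/mol.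

The difference, the trifluoromethyl member's reaction energy less the methyl member's, is itself a reaction energy: that of a formal exchange, the trifluoromethyl member's reaction run forwards and the methyl member's run backwards.

On going from M06-2X/def2-TZVP to ωB97M-V/def2-TZVP the reaction energy of the methyl member shifts by -4.7 kcal/mol, the one of the trifluoromethyl member by -4.7 kcal/mol: the difference stays at -1.6 kcal/mol, the same to the tenth.

For this class the count runs over 603 pairs, which draw on 487 reactions: by size, reaction energies shift by 4.4 kcal/mol in the median and differences change by 0.3 kcal/mol; eight in ten differences change by no more than 0.7 kcal/mol; ranking is possible at M06-2X/def2-TZVP for 473 pairs: at ωB97M-V/def2-TZVP the ranking comes out the same in 445, opposite in none, too close to call in 28; the pairs counted for the class include this pair.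

Looking ahead to the next pair of this class, carry the difference at M06-2X/def2-TZVP over unchanged; eight times out of ten the difference at ωB97M-V/def2-TZVP lies within 0.7 kcal/mol of that; the lower member stays the lower in 445 of 473 pairs that can be ranked; a difference changes by 0.3 kcal/mol in the median, a reaction energy on its own shifts by 4.4 kcal/mol: at least twice as much; agreement between the two settings is counted; the accuracy of either level is a separate matter.

In this pair the difference is the same to the tenth at both settings, within the rule's 0.7 kcal/mol; and the trifluoromethyl member keeps the lower reaction energy from M06-2X/def2-TZVP to ωB97M-V/def2-TZVP.

How often such an estimate holds was counted on some computed cases of the class; for further cases it may hold less often.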